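Which number is the barrier of this step, when one saddle point can be quoted in several ways?

Start with the bonds in `FC(F)(F)c1ccc(/[CH:6]=[CH:4]\[CH2:5][N:2]=[N+:9]=[N-:8])cc1>>FC(F)(F)c1ccc([C@@H:6]([N:8]=[N+:9]=[N-:2])[CH:4]=[CH2:5])cc1`: N8-C6 forms and N2-C5 breaks. As drawn, from left to right, this step is a [3,3]-sigmatropic shift of an allylic azide (Winstein rearrangement). Now read the labels along the chain. In the reactant, the three nitrogens hang from the methylene carbon C5 through N2, and N8 is the free end of the azide. C6 carries the benzene ring with its trifluoromethyl group, and a double bond joins it to C4. In the product, the same three nitrogens hang from C6 through N8, and N2 has become the free end. C4-C6 drops to a single bond, and C5-C4 rises to a double bond. One molecule goes in and one comes out, so there is no pair of partners to count from.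

Three questions are open. How high is the saddle point? From which minimum is that height counted? What happens to the number when other levels are applied to the same geometries?

Any energy needs a convention. The level is ωB97M-V/def2-TZVP//B3LYP-D3(BJ)/def2-SVP in the gas phase and the energies are given in electronic energy, unless something else is named; a barrier is counted from the reactant at its lowest located minimum. For this saddle point, the calculation has a barrier in electronic energy above the reactant at its lowest located minimum at ωB97M-V/def2-TZVP//B3LYP-D3(BJ)/def2-SVP in the gas phase that comes to 28.4 kcal/mol.

Now take the starting point. The minimum at the reactant end of the path is a starting point of its own. From it, the same saddle point gives a barrier in electronic energy above the minimum at the reactant end of the path at ωB97M-V/def2-TZVP//B3LYP-D3(BJ)/def2-SVP in the gas phase that comes to 28.5 kcal/mol.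

Next comes the level of theory. Keeping the structures of the saddle point and of the minima on both sides as B3LYP-D3(BJ)/def2-SVP gave them, the barrier in electronic energy above the reactant at its lowest located minimum in the gas phase is 26.7 kcal/mol at B3LYP-D3(BJ)/def2-SVP, 23.4 kcal/mol at B3LYP-D3(BJ)/6-31G(d), 28.8 kcal/mol at M06-2X/6-31G(d), 30.5 kcal/mol at ωB97X-D/6-311+G(d,p) and 28.4 kcal/mol at ωB97M-V/def2-TZVP. Each of these can also be read as a shift from the level that supplied the geometries. On one side, going from B3LYP-D3(BJ)/def2-SVP to B3LYP-D3(BJ)/6-31G(d)//B3LYP-D3(BJ)/def2-SVP, in electronic energy in the gas phase, lowers the barrier, counted from the reactant at its lowest located minimum, by 3.3 kcal/mol. On the other side, going from B3LYP-D3(BJ)/def2-SVP to M06-2X/6-31G(d)//B3LYP-D3(BJ)/def2-SVP, in electronic energy in the gas phase, raises the barrier, counted from the reactant at its lowest located minimum, by 2.1 kcal/mol, and going from B3LYP-D3(BJ)/def2-SVP to ωB97X-D/6-311+G(d,p)//B3LYP-D3(BJ)/def2-SVP, in electronic energy in the gas phase, raises the barrier, counted from the reactant at its lowest located minimum, by 3.8 kcal/mol.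

Where does the step lead? The step shows a reaction energy of 3.2 kcal/mol in electronic energy between the minima at the two ends of the path at B3LYP-D3(BJ)/def2-SVP in the gas phase. It also shows a reaction energy of 1.9 kcal/mol in electronic energy between the minima at the two ends of the path at ωB97M-V/def2-TZVP//B3LYP-D3(BJ)/def2-SVP in the gas phase.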